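For the step `CO[C:7]([CH:6]=[CH2:8])=[CH2:1].FC[CH:5]=[O:2]>>CO[C:7]1=[CH:6][CH2:8][O:2][C@@H:5](CF)[CH2:1]1`, how high is the barrier at each level of theory, and what does going from one level to another do to it?

At the saddle point the reacting atoms form a ring of six atoms, C1, C7, C6, C8, O2 and C5, and its shape is exo. C1, C7, C6 and C8 are the four carbons of the diene, and the methoxy group stands on C7. C5 and O2 are the carbon and oxygen of the aldehyde group, and C5 carries the fluoromethyl group. Two new bonds close the ring of the product: C1-C5 forms and C8-O2 forms. C7-C6 rises to a double bond. C1-C7 drops to a single bond, C6-C8 drops to a single bond and C5-O2 drops to a single bond. The step drawn here, read from left to right, is a hetero-Diels-Alder reaction of a diene with a heterodienophile.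

The saddle point and the minima on both sides were optimised at B3LYP-D3(BJ)/def2-SVP, and every other level here is a single point on those geometries. What does the dispersion term do to the barrier? What does each other level do to it? How high is the barrier at each level, and what is the reaction energy? Unless something else is named, an energy here is an electronic energy at B3LYP-D3(BJ)/def2-SVP in the gas phase and a barrier is counted from the separated molecules.

The shifts come first, opened by the dispersion term. In the calculation, at B3LYP-D3(BJ)/def2-SVP, in electronic energy, the D3(BJ) dispersion term lowers the barrier, counted from the separated molecules, by 6.4 kcal/mol. Then come the two levels with other functionals and other basis sets. As computed, set against B3LYP-D3(BJ)/def2-SVP, ωB97M-V/def2-TZVP//B3LYP-D3(BJ)/def2-SVP raises the barrier, counted from the separated molecules, by 6.0 kcal/mol; both barriers are in electronic energy in the gas phase. The remaining level completes the shifts: set against B3LYP-D3(BJ)/def2-SVP, ωB97X-D/6-311+G(d,p)//B3LYP-D3(BJ)/def2-SVP raises the barrier, counted from the separated molecules, by 4.6 kcal/mol; both barriers are in electronic energy in the gas phase.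

The barriers themselves stand in the same order of levels, with the geometry's own level at the head, where the calculation has a 14.5 kcal/mol barrier at B3LYP-D3(BJ)/def2-SVP in the gas phase, in electronic energy, above the separated molecules. Next comes a 20.9 kcal/mol barrier at B3LYP/def2-SVP//B3LYP-D3(BJ)/def2-SVP in the gas phase, in electronic energy, above the separated molecules. Beside these stands a 20.5 kcal/mol barrier at ωB97M-V/def2-TZVP//B3LYP-D3(BJ)/def2-SVP in the gas phase, in electronic energy, above the separated molecules. The row closes with a 19.1 kcal/mol barrier at ωB97X-D/6-311+G(d,p)//B3LYP-D3(BJ)/def2-SVP in the gas phase, in electronic energy, above the separated molecules.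

Now the reaction energies, in the same order. The calculation finds a reaction energy of -30.8 kcal/mol at B3LYP-D3(BJ)/def2-SVP in the gas phase, in electronic energy, between the separate, relaxed molecules of the two sides. Next comes a reaction energy of -25.5 kcal/mol at B3LYP/def2-SVP//B3LYP-D3(BJ)/def2-SVP in the gas phase, in electronic energy, between the separate, relaxed molecules of the two sides. Beside these stands a reaction energy of -30.4 kcal/mol at ωB97M-V/def2-TZVP//B3LYP-D3(BJ)/def2-SVP in the gas phase, in electronic energy, between the separate, relaxed molecules of the two sides. The row closes with a reaction energy of -30.1 kcal/mol at ωB97X-D/6-311+G(d,p)//B3LYP-D3(BJ)/def2-SVP in the gas phase, in electronic energy, between the separate, relaxed molecules of the two sides.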